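`Fc1ccc([C:7]#[N+:2][O-:3])cc1.C[C:5]1=[CH:9]C1`

Two bonds have to be made here, C7-C9 and O3-C5, and in the same step C7-N2 drops from a triple to a double bond while C9-C5 drops to a single bond. The whole change, as drawn, is `Fc1ccc([C:7]#[N+:2][O-:3])cc1.C[C:5]1=[CH:9]C1>>C[C@@:5]12C[C@@H:9]1[C:7](c1ccc(F)cc1)=[N:2][O:3]2`.

The molecule that supplies C7, N2 and O3 is `[O-:3][N+:2]#[C:7]c1ccc(F)cc1`. It holds a chain of three atoms: carbon C7 triply bonded to nitrogen N2, and N2 singly bonded to oxygen O3, with a formal positive charge on N2 and a formal negative charge on O3. C7 carries a phenyl ring, and that ring bears a fluorine atom para to C7. O3 is terminal and carries no group.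

The second molecule is `C[C:5]1=[CH:9]C1`, a three-membered carbon ring with its double bond between C5 and C9. C5 carries a methyl group, C9 carries one hydrogen, and the third ring atom is an unlabelled methylene carbon joined to both.

The ends of the chain pair with the ends of that double bond: C7, with its aryl group, goes to the hydrogen-bearing C9, and O3 goes to the methyl-bearing C5.

The product is `C[C@@:5]12C[C@@H:9]1[C:7](c1ccc(F)cc1)=[N:2][O:3]2`, and the drawing carries no formal charges. Its five-membered ring runs from O3 through N2, C7, C9 and C5 back to O3. This ring shares the edge between C5 and C9 with the three-membered ring, which is still there, methylene carbon included. The fluorophenyl group stays on C7, now a member of the five-membered ring. The methyl group stays on C5, which now bears oxygen O3 and no hydrogen. C9 keeps its hydrogen. The drawing assigns a configuration at both C5 and C9.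

For this reaction's class there is a card, counted over 54 reactions that we computed ourselves; as drawn, each is a 1,3-dipolar cycloaddition of a nitrile oxide to an alkene, and each has a path that joins its two ends; all of them pair a nitrile oxide with a cyclopropene. The level is ωB97M-V/def2-TZVP//B3LYP-D3(BJ)/def2-SVP in the gas phase, the energies are electronic, and a barrier counts from the separated molecules. The card's barriers have a median of 9.7 kcal/mol; eight of ten lie between 8.6 kcal/mol and 12.7 kcal/mol. With each member left out in turn, the median of the others misses its barrier by 1.4 kcal/mol on the mean and comes within two kcal/mol for 70% of them. Left out in its turn, this reaction is given 9.7 kcal/mol. Calculated, the barrier is 9.7 kcal/mol. Among the card's barriers this one lies inside the span that holds eight of ten. The estimate came out exactly right, to the tenth; the card's mean error is 1.4 kcal/mol. At the saddle point, C7-C9 measures 2.26 Å to 2.31 Å in eight of ten of the card's reactions, 2.28 Å by the card's estimate and 2.28 Å in the calculation; O3-C5 measures 2.35 Å to 2.52 Å in eight of ten of the card's reactions, 2.43 Å by the card's estimate and 2.46 Å in the calculation. By how far its bonds have changed, this is an early transition state.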